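I start with the frontier orbitals, and I put the molecules down for that: `CC(C)=[C:5]=[O:7].O=[C:6]=[CH:2]c1cccs1>>CC(C)=[C:5]1[O:7][C:6](=O)[C@@H:2]1c1cccs1`. Partner A is `CC(C)=[C:5]=[O:7]`, which bears C5 and O7, and partner B is `O=[C:6]=[CH:2]c1cccs1`, which bears C2 and C6. For partner A I note the HOMO of partner A at -5.9 eV at B3LYP-D3(BJ)/def2-SVP and the LUMO of partner A at -0.8 eV at B3LYP-D3(BJ)/def2-SVP. For partner B I note the HOMO of partner B at -5.7 eV at B3LYP-D3(BJ)/def2-SVP and the LUMO of partner B at -1.6 eV at B3LYP-D3(BJ)/def2-SVP. Which partner gives electrons to which? I compare the two crossings. The gap from the HOMO of partner A to the LUMO of partner B at B3LYP-D3(BJ)/def2-SVP, 4.3 eV, is smaller than the gap from the HOMO of partner B to the LUMO of partner A at B3LYP-D3(BJ)/def2-SVP, 4.8 eV.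

Now the drawing. The step drawn here, read from left to right, is a [2+2] cycloaddition of two ketenes to a 4-alkylidene beta-lactone (the diketene type). C2-C5 forms. C6-O7 forms. C2-C6 drops to a single bond, and C5-O7 drops to a single bond. C2 carries the thiophene ring and one hydrogen. C5 is joined to a carbon with two methyl groups. C6 keeps its outer oxygen as a carbonyl group. The product has a four-membered ring. That settles the bookkeeping. Two questions stay open: what does the top of the path look like, and what does reaching it cost?

I take the geometry next. How long are the two new bonds at the transition state? The optimised structure has C2-C5 at 2.04 Å and C6-O7 at 2.04 Å at the transition state. I need a measure of bonding now: the bond orders are of Wiberg's kind, in the IAO basis. How much of each new bond exists there? The bond order of C6-O7 at the transition state, 0.26, is smaller than that of C2-C5, 0.38. And the two old double bonds? I read a bond order of 1.29 for C2-C6 at the transition state and a bond order of 1.50 for C5-O7. Where does this point lie between the two ends? The transition state is early, and on average the two forming bonds stand at 32% of their change in bond order at the transition state. Is there any intermediate to look for? The path has a single stage.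

Now energies, and I fix the convention: unless something else is named, an energy here is an electronic energy with zero-point energy at B3LYP-D3(BJ)/def2-SVP in the gas phase, and a barrier is counted from the complex of the two partners. What does it cost to bend each partner into shape? The electronic distortion energy of partner B at B3LYP-D3(BJ)/def2-SVP in the gas phase, 13.9 kcal/mol, is smaller than that of partner A, 16.3 kcal/mol. What comes back once the bent partners meet? The calculation finds an electronic interaction energy of -9.7 kcal/mol between the two distorted partners at the transition state at B3LYP-D3(BJ)/def2-SVP in the gas phase.

How high is the climb? I arrive at a barrier of 28.5 kcal/mol in electronic energy with zero-point energy above the complex of the two partners at B3LYP-D3(BJ)/def2-SVP in the gas phase. Where does the step end? The path finishes with a reaction energy in electronic energy with zero-point energy between the minima at the two ends of the path at B3LYP-D3(BJ)/def2-SVP in the gas phase that comes to -20.8 kcal/mol.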